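I read the groups off the drawing first: `C/[N+:3]([O-:5])=[CH:2]/c1ccccc1F.C1[CH:4]=[CH:1]1>>C[N:3]1[O:5][C@@H:1]2C[C@@H:4]2[C@H:2]1c1ccccc1F`. On the left stands a nitrone. N3 carries a methyl group and the oxygen O5, and a double bond joins it to C2. C2 carries one hydrogen and a benzene ring, and that ring has a fluorine on the position next to the ring carbon bonded to C2. As drawn, N3 bears a formal plus charge and O5 a formal minus charge. The other partner is cyclopropene: C1 and C4 are its two alkene carbons, each with one hydrogen, and a methylene carbon closes the three-membered ring between them.

The reacting ends are plain to see. The nitrone offers C2 and O5, with N3 between them, and the alkene offers C1 and C4. On the right of the arrow, C2-C4 and O5-C1 are the two new bonds. C2-N3 drops to a single bond, and C4-C1 drops to a single bond. The three-membered ring stays in the product, and C4-C1 is now the edge it shares with the new ring, which holds N3 and O5 side by side. The product carries no formal charges, and C1, C2 and C4 are each drawn with fixed stereochemistry. C2-C4 and O5-C1 form in the same step, at an endo transition state where the reacting atoms form a ring of five atoms. How high is the climb to that saddle point?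

No structure was relaxed in a solvent: each number there rests on single points at the gas-phase geometries and is set against the gas phase; energies are electronic, at B3LYP-D3(BJ)/def2-SVP, the barrier counted from the complex of the two partners; 0.5 kcal/mol or less counts as about the same. The calculation gives a barrier of 12.0 kcal/mol in the gas phase. The methylene carbon of the cyclopropene stands outside the bonds that change. With the conductor-like model, acetonitrile raises the barrier by 1.1 kcal/mol; toluene raises it by 0.6 kcal/mol. The methyl group stays on N3 in the product as drawn. With SMD, acetonitrile raises the barrier by 1.0 kcal/mol; toluene raises it by 0.8 kcal/mol. The fluorine stays on the benzene ring from start to end. The conductor-like model and SMD lie within 0.5 kcal/mol of each other in the barrier, for each solvent. By charge is meant the IAO charge. The labelled atoms are C1 and C4, the alkene carbons of the cyclopropene, and C2, N3 and O5 of the nitrone; at them C2-C4 and O5-C1 form, while C2-N3 drops to a single bond and C4-C1 drops to a single bond. Signs aside, the labelled atoms bear 0.22 e less charge at the transition state than at the reactant end of the path. Of every 100 steps computed alike whose labelled atoms bear over 0.10 e less charge, signs aside, at the transition state, acetonitrile in the conductor-like model lowers the barrier in 31, leaves it about the same in 36 and raises it in 33: this step is one of the 33 with the higher barrier; in SMD acetonitrile raises this step's barrier.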